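`C1CC[C:8]([N-:5][N+:6]#[C:10]C2CC2)=[C:7]([CH3:4])C1`

Read off the drawing first: a methyl group, C4, sits on C7, and a cyclopropyl group sits on C10, in `C1CC[C:8]([N-:5][N+:6]#[C:10]C2CC2)=[C:7]([CH3:4])C1>>C1CC/[C:8](=[N:5]/[N:6]=[CH:10]/C2CC2)[C:7](=[CH2:4])C1`. The step drawn here, read from left to right, is a [1,6] shift of hydrogen from a methyl group, cis to the dipole on the far carbon of the vinyl group, to the nitrile carbon of an N-vinyl nitrile imine, giving an azine. This shift is one of two rival steps of this nitrile imine, and this calculation does not show it to beat the other, ring closure to a 4H-pyrazole. The reactant is a cyclohexene with the methyl group and the nitrile imine on the two carbons of its ring double bond, C7-C8, and N5 is the nitrogen attached at C8. N5 is drawn with the negative charge and N6 with the positive charge, and N6 is triply bonded to C10. C10 carries no hydrogen in the reactant, whereas C4 carries three, H4 among them. The product is an azine with a methylene end, C4, standing on the ring at C7. On the product side H4-C10 is new, and C10 now carries that hydrogen. H4-C4 is gone, which leaves C4 with two hydrogens. Along the chain from C4 to C10 the drawn bonds change as well: C4-C7 rises to a double bond, C7-C8 drops to a single bond, C8-N5 rises to a double bond, and N6-C10 drops from a triple to a double bond. N5 and N6 carry no formal charge in the product as drawn. The product is drawn with a set configuration at both C8-N5 and N6-C10. Throughout this class one molecule becomes another; each reaction energy is the difference between the reactant and the product, each at its lowest located minimum: what the product side has, less what the reactant side has; geometries, harmonic frequencies and energies are all computed at B3LYP-D3(BJ)/def2-SVP in the gas phase. In electronic energy the reaction energy is -17.6 kcal/mol, with zero-point energy -17.3 kcal/mol: this step's correction comes to +0.3 kcal/mol. Every vibration keeps some energy even at absolute zero, its zero-point energy, and the correction is the change of that energy; as many molecules leave as entered, and what changes is how stiff the vibrations are. Leaving the class aside and counting all 17,607 computed steps in which one molecule becomes another, none larger than 26 non-hydrogen atoms, the corrections centre on a median of 0.0 kcal/mol, with four in five between -0.9 kcal/mol and +1.9 kcal/mol; so the rule by the count of molecules reads, for a step of no known class: its electronic reaction energy unchanged, with 1.9 kcal/mol as the margin. +0.7 kcal/mol is the median correction of 99 counted steps of this one class; four in five of them lie from +0.3 kcal/mol to +1.0 kcal/mol; this step lies at the lower end of that range. To estimate the reaction energy with zero-point energy of a further step of this class, add 0.7 kcal/mol to its electronic reaction energy and allow a margin of 0.4 kcal/mol (how far that range reaches from its median: at least four in five of the counted steps stay within that margin); both margins are on the correction between the two kinds of energy, neither on the level's own error; this class's margin exceeds half of its median correction (0.4 kcal/mol against 0.7 kcal/mol): four in five counted steps are corrected the same way, by anything from +0.3 kcal/mol to +1.0 kcal/mol, so the class's rule gives the sign rather than the amount. Here the rule by the count of molecules leaves -17.6 kcal/mol as it stands, and the calculation gives -17.3 kcal/mol: a gap of 0.3 kcal/mol, inside that rule's margin of 1.9 kcal/mol. With the class's median instead, -17.6 kcal/mol plus 0.7 kcal/mol makes -16.9 kcal/mol, 0.4 kcal/mol away from the computed -17.3 kcal/mol, inside the class's margin of 0.4 kcal/mol; the nearer estimate is the one by the count of molecules. This step's electronic reaction energy is better taken from ωB97M-V/def2-TZVP, which on the same geometries gives -25.6 kcal/mol.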